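`COc1cccc([N:4]=[N+:3]=[N-:1])c1.C[C:9]#[C:5]Br>>COc1cccc(-[n:4]2[n:3][n:1][c:5](Br)[c:9]2C)c1`

`CC(C)(C)[N:4]=[N+:3]=[N-:1].C[C:9]#[C:5]Br>>CC(C)(C)[n:4]1[n:3][n:1][c:5](Br)[c:9]1C`

Taken from left to right as drawn, the one reaction is a 1,3-dipolar cycloaddition of an azide to an alkyne and so is the other.

One group is changed between the two structures: the group on N4, a 3-methoxyphenyl ring in the 3-methoxyphenyl member and a tert-butyl group in the tert-butyl member. On the left-hand side of each reaction stand two molecules. One is an organic azide, a chain of three nitrogens in the order N4, N3, N1, with a formal positive charge on N3 and a formal negative charge on N1. The other, the same in both members, is an alkyne with a triple bond C9-C5, a methyl group on C9 and a bromine on C5. On the right-hand side stands one molecule with a ring of five atoms, N4, N3, N1, C5 and C9, and no formal charges. Two bonds are new there, N4-C9 and N1-C5. No bond is gone as drawn: each pair of atoms joined on the left-hand side is still joined on the right-hand side. C9-C5 is triple on the left-hand side and a ring bond on the right-hand side.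

The changed group stands directly on N4, an atom that takes a new bond. On the left-hand side it is attached to the end of the azide chain; on the right-hand side it is attached to a ring nitrogen next to C9. In the tert-butyl member, N4 is bonded to the central carbon of the group, which bears three methyl groups. In the 3-methoxyphenyl member, N4 is bonded to a carbon of the benzene ring, and one ring carbon lies between that carbon and the carbon bearing the methoxy group.

Lower means more negative or less positive, and a lower member is named only where the two differ by more than 1.0 kcal/mol; the same structures, those optimised in the gas phase, are used in both media; what is compared throughout is the electronic reaction energy at B3LYP-D3(BJ)/def2-SVP; right-hand side less left-hand side, taken between the separate, relaxed molecules of the two sides: that is either member's reaction energy.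

The reaction energies in the gas phase are -72.9 kcal/mol (the 3-methoxyphenyl member) and -73.6 kcal/mol (the tert-butyl member): a difference of 0.7 kcal/mol, too close to call.

The 3-methoxyphenyl member's reaction energy in a conductor-like polarizable continuum model of acetonitrile amounts to -74.9 kcal/mol, the tert-butyl member's to -76.0 kcal/mol; the tert-butyl member's reaction energy is the lower of the two, by 1.1 kcal/mol.

The difference, the tert-butyl member's reaction energy less the 3-methoxyphenyl member's, is what a formal exchange would cost or give: the tert-butyl member's reaction forwards together with the 3-methoxyphenyl member's backwards.

From the gas phase to the conductor-like model of acetonitrile, -2.0 kcal/mol is the shift of the 3-methoxyphenyl member's reaction energy and -2.4 kcal/mol that of the tert-butyl member's; the difference between the two changes by 0.4 kcal/mol, from -0.7 kcal/mol to -1.1 kcal/mol.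

From 327 reactions of this class 420 pairs were formed and counted: this change of medium shifts a reaction energy by 1.2 kcal/mol and the difference within a pair by 0.4 kcal/mol, median sizes; in eight pairs out of ten the difference changes by at most 1.0 kcal/mol; of 264 pairs with a lower member in the gas phase, that member is still the lower in the conductor-like model of acetonitrile in 215, the other one in 1, and the call is too close in 48; this pair was itself counted.

For one more pair from the class, estimate the difference in the conductor-like model of acetonitrile by the one in the gas phase; eight times out of ten the two lie within 1.0 kcal/mol; the ranking is kept in 215 of 264 ranked pairs; for a single reaction energy the median shift is 1.2 kcal/mol, two times the difference's 0.4 kcal/mol or more; what is measured is the change of medium, not the error of the continuum model.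

This pair's own difference changes by 0.4 kcal/mol between the two settings, within the rule's 1.0 kcal/mol; and a ranking is possible in the conductor-like model of acetonitrile (the tert-butyl member lower) but not in the gas phase.

How often such an estimate holds was counted on some computed cases of the class; for further cases it may hold less often.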